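`Br[C:4]#[N+:9][O-:6].CC[C:7]#[C:5]C(=O)OC`

Two bonds have to be made: C4-C7 forms, and O6-C5 forms. No bond is marked as breaking outright. The starting materials are `Br[C:4]#[N+:9][O-:6]` and `CC[C:7]#[C:5]C(=O)OC`, and the product is `CC[c:7]1[c:4](Br)[n:9][o:6][c:5]1C(=O)OC`.

What do the drawn structures say about the atoms involved? C4 carries the bromine and is triply bonded to N9, which bears the formal positive charge. O6 sits on N9 and bears the formal negative charge. In the other molecule, C7 carries the ethyl group and C5 carries the methyl ester group, and a triple bond joins the two carbons. In the product, a ring of five atoms runs through C7, C4, N9, O6 and C5, with bromine, ethyl and ester still attached where they began.

What else in the skeleton has to give way as the ring closes? Three bonds inside the reacting set go down in bond order: N9-O6, C4-N9 and C7-C5. At the saddle point the reacting atoms form a ring of five atoms.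

That leaves the open questions. Where do the atoms stand at the reactant end of the path, and what has the energy done by then? Where on the path does the transition state lie, and how high is it? Does the path have one stage or several? At which points do the two new bonds reach the middle of their change? And where do the atoms stand close to the product end?

Two conventions are needed to read what comes next. On the energies, energies are given in electronic energy at B3LYP-D3(BJ)/def2-SVP in the gas phase, unless something else is named, and a barrier is counted from the complex of the two partners. On the bonds, the bond orders are of Wiberg's kind, in the IAO basis.

Look at the two gaps that have to close, C4 to C7 and O6 to C5, at the reactant end. In the calculation, at 1% of the stretch of the path in which the bonds change the electronic energy at B3LYP-D3(BJ)/def2-SVP in the gas phase is 10.9 kcal/mol above the complex of the two partners, with C4-C7 at 2.53 Å (bond order 0.08), O6-C5 at 2.60 Å (0.05).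

The next thing to locate is the top of the profile. Computed along the same stretch, the transition state lies at 22% of the stretch of the path in which the bonds change. Judged by how far the bond changes have come, the transition state is early.

How high is that top? The path itself has a barrier in electronic energy above the complex of the two partners at B3LYP-D3(BJ)/def2-SVP in the gas phase that comes to 14.1 kcal/mol. On the same geometries, a second method gives a barrier in electronic energy above the complex of the two partners at ωB97M-V/def2-TZVP//B3LYP-D3(BJ)/def2-SVP in the gas phase that comes to 16.4 kcal/mol.

Is there any resting place between the saddle point and the ring? As for the form of the profile, the path has a single stage.

How do the two new bonds progress along it? For the carbon-carbon contact, C4-C7 reaches half of its change at 44% of the stretch of the path in which the bonds change. For the oxygen-carbon contact, O6-C5 reaches half of its change at 59% of that stretch.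

What remains is the product end, where the two contacts of the ring and the energy are again the things to look at. There, at 96% of the stretch of the path in which the bonds change the electronic energy at B3LYP-D3(BJ)/def2-SVP in the gas phase is 54.4 kcal/mol below the complex of the two partners, with C4-C7 at 1.49 Å (bond order 1.15), O6-C5 at 1.48 Å (1.02).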